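The diene `C/[CH:4]=[CH:3]/[CH:1]=[CH2:7]` carries a methyl group on C4, and its other terminus, C7, is a bare methylene end. The aldehyde `FC(F)[CH:6]=[O:9]` carries a difluoromethyl group on its carbonyl carbon C6, which is double-bonded to O9. Two new bonds must join these molecules, and the termini can pair in two senses. In the meta sense C7-C6 and C4-O9 form, drawn here for the endo case: `C/[CH:4]=[CH:3]/[CH:1]=[CH2:7].FC(F)[CH:6]=[O:9]>>C[C@H:4]1[CH:3]=[CH:1][CH2:7][C@@H:6](C(F)F)[O:9]1`. In the ortho sense C4-C6 and C7-O9 form, again drawn for the endo case: `C/[CH:4]=[CH:3]/[CH:1]=[CH2:7].FC(F)[CH:6]=[O:9]>>C[C@@H:4]1[CH:3]=[CH:1][CH2:7][O:9][C@@H:6]1C(F)F`. Each sense has an endo and an exo path, which gives four rival paths from the same two molecules. At each transition state the reacting atoms form a ring of six atoms. On the way to each product, C6-O9 drops to a single bond, C1-C3 gains double-bond character, and C7-C1 and C3-C4 drop to single bonds.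

The forecaster reasoned that C6 would be the electron-deficient end of the aldehyde. It reasoned that C7 would be the diene terminus richest in electron density and that the methyl group would stabilise positive character at C4. The forecaster reasoned that the meta paths would suit both partners electronically. The forecaster argued that the ortho paths would reverse this, and that both of them would lie clearly above the meta pair. Within the meta pair the forecaster expected that weak attractive contacts with the diene framework would place endo meta slightly below exo meta. Within the ortho pair the forecaster expected that endo ortho would press the difluoromethyl group against the methyl group, and that this path would have the highest barrier of the four.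

Here the level is ωB97M-V/def2-TZVP//B3LYP-D3(BJ)/def2-SVP in the gas phase, energies are told in electronic energy and a barrier is measured from the separated molecules, save where something else is named. The blind forecast that the barriers would rise in the order the endo meta path, the exo meta path, the exo ortho path and the endo ortho path does not hold: in rising order of the barrier in electronic energy above the separated molecules at ωB97M-V/def2-TZVP//B3LYP-D3(BJ)/def2-SVP in the gas phase: the endo meta path, 15.9 kcal/mol, and the exo meta path, 16.4 kcal/mol, about the same; the endo ortho path, 20.6 kcal/mol; the exo ortho path, 22.4 kcal/mol.

Within the meta pair, the barrier in electronic energy above the separated molecules at ωB97M-V/def2-TZVP//B3LYP-D3(BJ)/def2-SVP in the gas phase of the exo meta path and that of the endo meta path lie 0.5 kcal/mol apart, which counts as about the same. On these numbers, the endo meta path and the exo meta path lie too close to name a winner. The two endo paths come next, where the barrier in electronic energy above the separated molecules at ωB97M-V/def2-TZVP//B3LYP-D3(BJ)/def2-SVP in the gas phase of the endo meta path lies 4.7 kcal/mol below that of the endo ortho path. For the remaining comparison, the barrier in electronic energy above the separated molecules at ωB97M-V/def2-TZVP//B3LYP-D3(BJ)/def2-SVP in the gas phase of the exo ortho path lies 6.5 kcal/mol above that of the endo meta path.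

What sets the four transition states apart is a question for bond orders and charges, and charges are IAO charges and bond orders are Wiberg bond orders in the IAO basis, at B3LYP-D3(BJ)/def2-SVP. The two forming bonds have made 38% of their change in bond order on average at the transition state of the endo meta path, and the transition state of the endo meta path is early. For its exo partner, the two forming bonds have made 38% of their change in bond order on average at the transition state of the exo meta path, and the transition state of the exo meta path is early. Among the ortho paths, the two forming bonds have made 39% of their change in bond order on average at the transition state of the exo ortho path, and the transition state of the exo ortho path is early. The last of the four has its own entry: the two forming bonds have made 40% of their change in bond order on average at the transition state of the endo ortho path, and the transition state of the endo ortho path is central.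

Within each meta transition state the two new bonds can be set against each other: C7-C6 is further along than C4-O9 at the transition state of the endo meta path, and C7-C6 is further along than C4-O9 at the transition state of the exo meta path. Across the series, in rising order of the synchronicity at the transition state: the endo meta path, 0.75, and the exo meta path, 0.79, about the same; the endo ortho path, 0.85; the exo ortho path, 0.91.

The charges on the three carbon atoms that take part in the new bonds can be compared for the two endo paths. One has C7 with a charge of -0.28 e at the transition state of the endo meta path, C4 with a charge of 0.03 e and C6 with a charge of 0.14 e. The other has C4 with a charge of -0.12 e at the transition state of the endo ortho path, C7 with a charge of -0.13 e and C6 with a charge of 0.12 e. At the oxygen atom of the four paths, in rising order of the charge on O9 at the transition state: the endo meta path, -0.47 e, and the exo meta path, -0.46 e, and the endo ortho path, -0.45 e, about the same; the exo ortho path, -0.42 e.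

Turning to the products, in rising order of the reaction energy in electronic energy between the separate, relaxed molecules of the two sides at ωB97M-V/def2-TZVP//B3LYP-D3(BJ)/def2-SVP in the gas phase: the endo meta path, -35.2 kcal/mol, and the exo meta path, -34.2 kcal/mol, about the same; the endo ortho path, -32.2 kcal/mol, and the exo ortho path, -31.8 kcal/mol, about the same.

Does the reaction energy go along with the barrier here?

Among the four paths, in every pair that differs in both, the lower barrier in electronic energy above the separated molecules at ωB97M-V/def2-TZVP//B3LYP-D3(BJ)/def2-SVP in the gas phase goes with the lower reaction energy between the separate, relaxed molecules of the two sides; in one further pair the barrier differs though the reaction energy does not.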